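`O=C1CC[N+:9](=[CH2:1])[N-:2]1.NC(=O)[CH:5]=[CH2:3]>>NC(=O)[C@H:5]1[CH2:1][N:9]2CCC(=O)[N:2]2[CH2:3]1`

`O=C1CC[N+:9](=[CH2:1])[N-:2]1.C[CH:5]=[CH2:3]>>C[C@@H:5]1[CH2:1][N:9]2CCC(=O)[N:2]2[CH2:3]1`

Read from left to right, both reactions drawn here are of one class: each is a 1,3-dipolar cycloaddition of an azomethine imine to an alkene.

The azomethine imine is the same in both reactions: a five-membered ring of a carbonyl carbon, two methylene carbons and the two nitrogen atoms N2 and N9. N2 carries the formal negative charge and is bonded to the carbonyl carbon; N9 carries the formal positive charge and holds the exocyclic methylene carbon C1 by a double bond. On the alkene, the terminal methylene carbon C3 is double-bonded to C5. Two bonds form, C1-C5 and N2-C3, and no bond breaks outright; C1-N9 drops to a single bond, and so does C5-C3. The one group that is changed stands on C5: the carbamoyl member has a carbamoyl group there, the methyl member a methyl group. That group sits directly on an atom that forms a new bond; C3 carries no substituent. Each product is neutral and bicyclic: a new five-membered ring of C1, C5, C3, N2 and N9 shares both nitrogen atoms with the original ring, whose carbonyl group stays in place. In the new ring, C5 is a stereocentre, bonded to C1, C3 and the varied group.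

Two barriers that lie 1.0 kcal/mol or less apart count as too close to call; both levels use one set of geometries, optimised at B3LYP-D3(BJ)/def2-SVP; the zero of both barriers is the separated molecules; the barriers are given in electronic energy, in the gas phase. Each member's transition state is the endo one; the exo paths are not compared here. The carbamoyl member comes to a barrier of 3.7 kcal/mol at M06-2X/def2-TZVP, the methyl member to one of 13.4 kcal/mol; the gap is 9.7 kcal/mol, and the lower barrier is the carbamoyl member's. The barriers at ωB97M-V/def2-TZVP are 3.0 kcal/mol for the carbamoyl member and 12.6 kcal/mol for the methyl member: the two lie 9.6 kcal/mol apart, and the carbamoyl member has the lower barrier. The carbamoyl member's barrier moves by -0.7 kcal/mol from M06-2X/def2-TZVP to ωB97M-V/def2-TZVP, the methyl member's by -0.8 kcal/mol; with its sign, as the methyl member's barrier less the carbamoyl member's, the gap reads +9.7 kcal/mol and then +9.6 kcal/mol: a move of 0.1 kcal/mol. Across 242 counted pairs of 267 reactions in this class, a barrier's move has a median size of 0.7 kcal/mol, a gap's move one of 0.2 kcal/mol, and eight of ten gaps move by no more than 0.4 kcal/mol; 189 of the pairs have a gap that is called at M06-2X/def2-TZVP: at ωB97M-V/def2-TZVP the order is kept in 182 of these, turned round in none and too close to call in 7; this pair is one of those counted. For a further pair of this class, what the gap is at M06-2X/def2-TZVP serves as the estimate at ωB97M-V/def2-TZVP, and eight of ten stay within 0.4 kcal/mol of that; the barriers themselves move at least twice as far: 0.7 kcal/mol in the median against 0.2 kcal/mol; none of these numbers says how accurate either level is. For this pair the gap's move is 0.1 kcal/mol: within the 0.4 kcal/mol that covers eight cases of ten; and the order stands: the lower barrier is the carbamoyl member's at M06-2X/def2-TZVP and at ωB97M-V/def2-TZVP.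

How often such an estimate holds was counted on some computed cases of the class; for further cases it may hold less often.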